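Which groups sit on the reacting atoms, and which stand next to them? The reaction as drawn is `N#Cc1cccc([C:4](/[CH:6]=[CH:5]\[CH:7]=[CH2:2])=[CH2:1])c1>>N#Cc1cccc([C:4]2=[CH:6][CH:5]=[CH:7][CH2:2][CH2:1]2)c1`.

The step drawn here, read from left to right, is a 6 pi electrocyclic ring closure.

What is the reactant? It is an open-chain conjugated triene whose six chain carbons run C1, C4, C6, C5, C7, C2. Three double bonds, C4-C1, C5-C6 and C2-C7, alternate along this chain with two single bonds, C6-C4 and C7-C5. The middle double bond, C5-C6, is drawn cis, with C4 and C7 on the same side of it.

What does each chain carbon carry? C1 and C2 are the two methylene ends, with two hydrogens each and no substituent. C5, C6 and C7 carry one hydrogen each. C4 is the one substituted carbon of the chain: it bears a benzene ring, and C6 stands next to it. That benzene ring holds a cyano group meta to the ring carbon joined to C4, so the cyano group stands on no reacting atom.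

Which bonds change? C2-C1 forms, joining the two methylene ends. No bond breaks, and the reactant and the product are isomers. C4-C1, C5-C6 and C2-C7 each drop to a single bond. C6-C4 and C7-C5 each rise to a double bond. The benzene ring and the cyano group take no part in any of these changes.

What is new in the product? It has a six-membered carbon ring, absent from the open chain, and its two double bonds are conjugated with each other. C1 and C2 are now neighbouring ring methylenes with two hydrogens each, and C4 is a ring carbon that carries the cyanophenyl group.

B3LYP-D3(BJ)/def2-SVP for energies, geometries and harmonic frequencies alike, an ideal gas at 298.15 K and 1 atm; in this class one molecule passes through the saddle point, and barriers count from the reactant at its lowest located minimum. A Gibbs free energy of activation adds to the electronic barrier the changes in zero-point energy, thermal enthalpy and, times minus the temperature, entropy. In electronic energy 23.9 kcal/mol, in free energy 24.8 kcal/mol: this reaction's correction comes to +0.9 kcal/mol. The entropy term alone comes to +1.7 kcal/mol: a single molecule keeps its translation and nearly all its rotation on the way to the saddle point. Four in five of 173 counted reactions of the class show a correction from 0.0 kcal/mol to +1.3 kcal/mol, median +0.8 kcal/mol; here it lies inside that range. Adding 0.8 kcal/mol to the electronic barrier of each of these reactions gave the one in free energy to within 0.8 kcal/mol in at least four cases in five: the margin to keep. 23.9 kcal/mol plus 0.8 kcal/mol makes 24.7 kcal/mol; computed: 24.8 kcal/mol; the gap, 0.1 kcal/mol, lies inside the margin.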